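In `O=c1o[cH:1][cH:6][cH:7][c:3]1F.C[Si](C)(C)[C:9]#[CH:2]>>C[Si](C)(C)[C:9]1=[CH:2][C@:3]2(F)C(=O)O[C@H:1]1[CH:6]=[CH:7]2`, the bonds to be made are C3-C2 and C1-C9. The step drawn here, read from left to right, is a Diels-Alder reaction of a 2-pyrone with an alkyne. The pyrone is a six-membered ring of one oxygen and five carbons, in which the carbonyl carbon is joined to the ring oxygen on one side and to C3 on the other. C3 bears the fluorine, C1 is bonded to the ring oxygen, and C6 and C7 link C1 to C3, with a hydrogen on each of C1, C6 and C7. The alkyne carries the trimethylsilyl group on C9 and a hydrogen on C2. The new bond C3-C2 joins the fluorine-bearing carbon to the hydrogen-bearing alkyne carbon, and the new bond C1-C9 joins the carbon beside the ring oxygen to the silyl-bearing one. As drawn, no bond is gone outright. C3-C7 drops to a single bond, C6-C1 drops to a single bond, C7-C6 rises to a double bond, and the triple bond C2-C9 becomes a double bond. The product is a bicyclic lactone: C1 and C3 are bridgeheads, linked by three bridges of two atoms each, namely C9 and C2, C6 and C7, and the ring oxygen and the carbonyl carbon. Both bridgeheads are drawn as stereocentres. One set of geometries, optimised at B3LYP-D3(BJ)/def2-SVP, serves both levels; a reaction energy is the difference between the separate, relaxed molecules of the two sides; electronic energies in the gas phase are used throughout. This step's reaction energy is -23.5 kcal/mol at B3LYP/def2-SVP and -33.0 kcal/mol at B3LYP-D3(BJ)/def2-SVP: the reaction energy shifts by -9.5 kcal/mol. In this class, with 389 steps counted, the median shift is -9.0 kcal/mol, with eight of ten between -10.6 kcal/mol and -7.8 kcal/mol; this step, one of those counted, lies inside that span. With a further step of this class in hand, its reaction energy at B3LYP/def2-SVP less 9.0 kcal/mol stands for the one at B3LYP-D3(BJ)/def2-SVP, with a margin of 1.6 kcal/mol, that span's farthest reach from its median; what the margin covers is the shift's spread among the counted steps, not the error of either level. Applied to this step, the rule turns -23.5 kcal/mol into -32.5 kcal/mol (less 9.0 kcal/mol), where B3LYP-D3(BJ)/def2-SVP gives -33.0 kcal/mol, 0.5 kcal/mol away, inside the margin.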